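`C/[N:1]=[N+:6](\C)[N-:7]C(=O)C(F)F.[CH:4]#[CH:3]`

N1 carries a methyl group, the central N6 carries another methyl group and a formal positive charge, and N7 carries a formal negative charge and a difluoroacetyl group, while C3 and C4 bear hydrogen alone: `C/[N:1]=[N+:6](\C)[N-:7]C(=O)C(F)F.[CH:4]#[CH:3]>>C[N:1]1[N:6](C)[N:7](C(=O)C(F)F)[CH:3]=[CH:4]1`. Two bonds form, N1-C4 and N7-C3, and a five-membered ring closes. N1-N6 drops to a single bond and C4-C3 drops to a double bond. The step drawn here, read from left to right, is a 1,3-dipolar cycloaddition of an azimine to an alkyne.

The forecaster reasoned that a chain of nitrogen atoms that is already bent should pay a small distortion cost. It reasoned that the frontier orbitals of the dipole should lie close to those of an unactivated alkyne. It reasoned that neither end of the dipole should need strong activation. The forecaster thought that the difluoroacetyl group on N7 should blunt the nucleophilic character of that end and raise the barrier slightly. It thought that the methyl groups on N1 and N6 should push electron density back in. For the energy of the whole step, the forecaster reasoned that two pi bonds should be traded for two sigma bonds from nitrogen to carbon. It expected disturbed amide conjugation at N7 to trim that gain.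

For the numbers that follow, energies are given in electronic energy at ωB97M-V/def2-TZVP//B3LYP-D3(BJ)/def2-SVP in the gas phase, unless something else is named, and a barrier is counted from the separated molecules. The calculation gives a 12.1 kcal/mol barrier in electronic energy above the separated molecules at ωB97M-V/def2-TZVP//B3LYP-D3(BJ)/def2-SVP in the gas phase. The blind forecast of 13.0 kcal/mol for the barrier in electronic energy above the separated molecules at ωB97M-V/def2-TZVP//B3LYP-D3(BJ)/def2-SVP in the gas phase was 0.9 kcal/mol too high, which counts as a hit.

The complex of the two partners offers another starting point, and from it the same saddle point stands at a 16.2 kcal/mol barrier in electronic energy above the complex of the two partners at ωB97M-V/def2-TZVP//B3LYP-D3(BJ)/def2-SVP in the gas phase. The structures themselves come from a different method, and that method also gives the gap between the two zeros. Counted from the complex of the two partners the barrier in electronic energy at B3LYP-D3(BJ)/def2-SVP in the gas phase is 6.6 kcal/mol higher than counted from the separated molecules. The depth of the complex is no sharp number here: in a double-zeta basis close partners borrow each other's basis functions, and that lowers both the complex and the transition state by a few kcal/mol against the separated molecules.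

The next thing to vary is the method applied to fixed structures. Across four levels, keeping the structures of the saddle point and of the minima on both sides as B3LYP-D3(BJ)/def2-SVP gave them, the barrier in electronic energy above the separated molecules in the gas phase is 6.0 kcal/mol at B3LYP-D3(BJ)/def2-SVP, 11.2 kcal/mol at M06-2X/6-311+G(d,p), 14.1 kcal/mol at ωB97X-D/def2-TZVP and 12.1 kcal/mol at ωB97M-V/def2-TZVP. Two of these levels can be set against the first as shifts. Set against B3LYP-D3(BJ)/def2-SVP, M06-2X/6-311+G(d,p)//B3LYP-D3(BJ)/def2-SVP raises the barrier, counted from the separated molecules, by 5.2 kcal/mol, both in electronic energy in the gas phase. Set against B3LYP-D3(BJ)/def2-SVP, ωB97X-D/def2-TZVP//B3LYP-D3(BJ)/def2-SVP raises the barrier, counted from the separated molecules, by 8.1 kcal/mol, both in electronic energy in the gas phase.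

A continuum medium is the last thing to vary. Going from the gas phase to the SMD (solvation model based on density) continuum model of toluene at B3LYP-D3(BJ)/def2-SVP, in electronic energy, moves the barrier, counted from the separated molecules, by 0.4 kcal/mol, which counts as about the same; going from the gas phase to a conductor-like polarizable continuum model of toluene at B3LYP-D3(BJ)/def2-SVP, in electronic energy, raises the barrier, counted from the separated molecules, by 2.9 kcal/mol. Going from the gas phase to the SMD (solvation model based on density) continuum model of acetonitrile at B3LYP-D3(BJ)/def2-SVP, in electronic energy, raises the barrier, counted from the separated molecules, by 3.4 kcal/mol; going from the gas phase to a conductor-like polarizable continuum model of acetonitrile at B3LYP-D3(BJ)/def2-SVP, in electronic energy, raises the barrier, counted from the separated molecules, by 5.0 kcal/mol.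

The path leads to the ring. It ends at a -52.5 kcal/mol reaction energy in electronic energy between the minima at the two ends of the path at ωB97M-V/def2-TZVP//B3LYP-D3(BJ)/def2-SVP in the gas phase. The same two minima give a -54.4 kcal/mol reaction energy in electronic energy between the minima at the two ends of the path at B3LYP-D3(BJ)/def2-SVP in the gas phase. The separate molecules show a -62.3 kcal/mol reaction energy in electronic energy between the separate, relaxed molecules of the two sides at ωB97M-V/def2-TZVP//B3LYP-D3(BJ)/def2-SVP in the gas phase. The blind forecast of -48.0 kcal/mol for the reaction energy in electronic energy between the separate, relaxed molecules of the two sides at ωB97M-V/def2-TZVP//B3LYP-D3(BJ)/def2-SVP in the gas phase was 14.3 kcal/mol too high.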